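`[NH:7]=[NH:1].C/[N:6]=[CH:3]/c1ccc(Cl)cc1`

Two bonds have to form, H7-C3 and H1-N6, and two have to break, H7-N7 and N1-H1, in the reaction `[NH:7]=[NH:1].C/[N:6]=[CH:3]/c1ccc(Cl)cc1>>C[NH:6][CH2:3]c1ccc(Cl)cc1.[N:7]#[N:1]`. As drawn, from left to right, this step is a transfer of two hydrogens from cis-diimide to an imine. On the left, `[NH:7]=[NH:1]` carries H7 on N7 and H1 on N1, with N7 and N1 joined by a double bond. The other molecule, `C/[N:6]=[CH:3]/c1ccc(Cl)cc1`, has a double bond between C3 and N6, a methyl group on N6 and a chlorophenyl ring on C3. On the right, `C[NH:6][CH2:3]c1ccc(Cl)cc1` holds the former H7 on C3 and the former H1 on N6, and N7 and N1 stand alone in `[N:7]#[N:1]`, joined by a triple bond. As drawn, C3-N6 drops to a single bond. Each of the two hydrogens thus moves from a nitrogen of one molecule to an atom of the other: H7 from N7 to C3, H1 from N1 to N6.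

Along the path, energies are given in electronic energy at B3LYP-D3(BJ)/def2-SVP in the gas phase, unless something else is named, and a barrier is counted from the complex of the two partners. Here bond orders are Wiberg bond orders in the IAO basis. The atoms to watch are H7 and H1, with the bonds H7-N7, N1-H1, H7-C3 and H1-N6. 2% into the stretch of the path in which the bonds change, the electronic energy at B3LYP-D3(BJ)/def2-SVP in the gas phase stands at 1.1 kcal/mol above the complex of the two partners; H7-C3 is 1.98 Å long (bond order 0.07), H1-N6 is 1.72 Å long (0.13), H7-N7 is 1.07 Å long (0.84), N1-H1 is 1.08 Å long (0.79).

For the shift of H7 and H1, how high is the barrier? The calculation gives a barrier of 3.5 kcal/mol in electronic energy above the complex of the two partners at B3LYP-D3(BJ)/def2-SVP in the gas phase. Beside it stands a barrier of 9.4 kcal/mol in electronic energy above the complex of the two partners at ωB97M-V/def2-TZVP//B3LYP-D3(BJ)/def2-SVP in the gas phase. In the shift of H7 and H1, where does the transition state lie? The transition state lies at 38% of the stretch of the path in which the bonds change. How far have H7-N7, N1-H1, H7-C3 and H1-N6 changed there? The four forming and breaking bonds have made 25% of their change in bond order at the transition state, on average: by that measure (under 40% early, over 60% late) it is early; where it lies on the way, in per cent of the stretch, is another measure. Between H7-N7 and H7-C3, which has come further at the transition state? At the transition state, H7-N7 and H7-C3 are about equally far along. And between N1-H1 and H1-N6? At the transition state, N1-H1 and H1-N6 are about equally far along.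

Do H7-N7 and H7-C3 change together along the path, or one after the other? Along the path H7-N7 and H7-C3 change together. At what point of the stretch is each bond at H7 half changed? H7-N7 is half changed at 54% of the stretch of the path in which the bonds change, and H7-C3 is half changed at 56% of that stretch. And each bond at H1? N1-H1 is half changed at 44% of that stretch, and H1-N6 is half changed at 45% of that stretch. The path has a single stage.

Now the same four bonds again, H7-C3 and H1-N6 on one side, H7-N7 and N1-H1 on the other. 95% into the stretch of the path in which the bonds change, the electronic energy at B3LYP-D3(BJ)/def2-SVP in the gas phase stands at 45.7 kcal/mol below the complex of the two partners; H7-C3 is 1.11 Å long (bond order 0.86), H1-N6 is 1.01 Å long (0.86), H7-N7 is 1.87 Å long (0.05), N1-H1 is 1.86 Å long (0.05). The point at 95% of that stretch is not the path's end: its energy stands 14.2 kcal/mol above the minimum at the product end of the path. The step comes with a reaction energy of -59.9 kcal/mol in electronic energy between the minima at the two ends of the path at B3LYP-D3(BJ)/def2-SVP in the gas phase. On the same geometries the more reliable ωB97M-V/def2-TZVP gives this step a reaction energy of -67.0 kcal/mol.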